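Notes to self on the cycloaddition of the fluorophenyl dipole with the three-membered ring alkene. To fix the names: partner A is `C[N-:1][N+:4]#[C:8]c1ccc(F)cc1`, which bears N1, N4 and C8, and partner B is `[CH:3]1=[CH:7]C1`, which bears C3 and C7. The forecaster thought at once of a concerted dipolar cycloaddition. As drawn, partner A carries the formal negative charge on N1, which bears the methyl group, and the formal positive charge on N4, and C8 bears the fluorophenyl ring. Partner B is a three-membered ring with one double bond, C7-C3. In the product `C[N:1]1[N:4]=[C:8](c2ccc(F)cc2)[C@H:7]2C[C@H:3]21` two new bonds, C8-C7 and N1-C3, close a five-membered ring fused to the small ring that stays.

On the barrier, the forecaster reasoned that partner B would be an exceptionally reactive alkene, because its ring carbons should relax on going toward tetrahedral geometry. It reasoned that partner A would be a high-energy and reactive dipole in its own right. The forecaster judged that the fluorophenyl and methyl groups would change this view only slightly. A low barrier from the complex was therefore expected.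

On the geometry, the forecaster assumed that the frontier orbital of partner A would have its largest coefficient on the carbon terminus. The carbon end was therefore expected to bond ahead of the nitrogen end, so that the carbon-carbon contact should be the shorter of the two at the saddle point. The forecaster argued that a low barrier and a strongly downhill step should put the transition state on the reactant side, with both contacts expected to be still long.

Now the calculation, geometry to begin with. At the saddle point the reacting atoms form a ring of five atoms, and the optimised structure has a C8-C7 distance of 2.47 Å at the transition state. The forecast of 2.25 Å for C8-C7 is 0.22 Å shorter than the calculated value. For scale, the same contact ends as a C8-C7 distance of 1.49 Å at the product end of the path. The nitrogen end of the dipole shows an N1-C3 distance of 2.49 Å at the transition state. For this second contact, the forecast of 2.45 Å for N1-C3 is 0.04 Å shorter than the calculated value and counts as a hit. This one finishes as an N1-C3 distance of 1.44 Å at the product end of the path. The vibration that carries the system over the saddle point is a single imaginary frequency of 275i cm-1, and within it C8-C7 makes up 56% of the stretching of the two forming bonds in the imaginary mode.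

Next question: how far have the bonds come at that point? A convention to note down here: the bond orders are of Wiberg's kind, in the IAO basis and the charges are IAO charges, at B3LYP-D3(BJ)/def2-SVP. The two new contacts show a C8-C7 bond order of 0.18 at the transition state and an N1-C3 bond order of 0.16. In terms of progress, the two forming bonds have made 15% of their change in bond order on average. The bonds already present in the partners can be read beside this: the computed structure has a C7-C3 bond order of 1.74 in partner B, and a C8-N4 bond order of 2.05 with an N1-N4 bond order of 1.49 in partner A. As for charge flow between the two molecules, partner A has given up 0.07 e of charge at the transition state. On where the saddle point sits along the path: the blind forecast that the transition state would be early holds: the transition state is early.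

Last, the energies. Convention for these: the level is ωB97M-V/def2-TZVP//B3LYP-D3(BJ)/def2-SVP in the gas phase and the energies are given in electronic energy, unless something else is named; a barrier is counted from the complex of the two partners. For the whole step the calculation gives a reaction energy in electronic energy between the minima at the two ends of the path at ωB97M-V/def2-TZVP//B3LYP-D3(BJ)/def2-SVP in the gas phase that comes to -94.1 kcal/mol. The climb to the saddle point comes out as a barrier in electronic energy above the complex of the two partners at ωB97M-V/def2-TZVP//B3LYP-D3(BJ)/def2-SVP in the gas phase that comes to 5.1 kcal/mol. Set against that number, the blind forecast of 8.0 kcal/mol for the barrier in electronic energy above the complex of the two partners at ωB97M-V/def2-TZVP//B3LYP-D3(BJ)/def2-SVP in the gas phase lies 2.9 kcal/mol over the calculated value.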